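On seeing `C/C(N)=C\C=C/N` beside `C[C@]1(N)C=C[C@H]1N`, the forecaster thought of a thermal electrocyclic ring closure of a conjugated diene to a cyclobutene. The labelled reaction is `C/[C:1](N)=[CH:5]\[CH:4]=[CH:7]/N>>C[C@@:1]1(N)[C@H:7](N)[CH:4]=[CH:5]1`. The four carbons C1, C5, C4 and C7 make up the chain. C1 bears a methyl group and an amino group, and C7 bears a second amino group. Between the two chain ends the bond C1-C7 forms, so a ring of four atoms closes. In the drawn structures C1-C5 drops to a single bond, C5-C4 rises to a double bond, and C7-C4 drops to a single bond.

The forecaster reasoned that a four-membered ring with one double bond inside it should lie above the open conjugated diene in energy. From this uphill course it expected a transition state lying toward the product side. The forward barrier was expected to be large for the same reason. The forecaster argued that the two amino groups should stabilize the open chain by conjugation, and that part of this stabilization would be lost once C1 and C7 become saturated. The methyl group on C1 was expected to add somewhat to the cost. The forecaster concluded that the barrier should stand above that of an unsubstituted diene. For the geometry, the forecaster assumed a usual range for the new bond in closures of this kind. Given a product-like saddle point, the distance should fall at the shorter end of that range.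

The geometry is taken up at the saddle point, where the reacting atoms form a ring of four atoms. According to the calculation, the path runs in one stage. The calculation places the chain ends with C1-C7 measuring 2.21 Å at the transition state, and the closed ring shows C1-C7 measuring 1.60 Å at the product end of the path. A convention is needed for the electronic quantities: the bond orders are of Wiberg's kind, in the IAO basis and the charges are IAO charges, at B3LYP-D3(BJ)/def2-SVP. The calculation gives a C1-C7 bond order of 0.43 at the transition state, and by this count C1-C7 has covered 45% of the way to its product bond order. Along the rest of the chain it gives a C1-C5 bond order of 1.23, a C5-C4 bond order of 1.60 and a C7-C4 bond order of 1.27. The charges on the two carbons that join can be followed along the path. The calculation finds 0.11 e on C1 at the reactant end of the path and -0.03 e on C7. At the saddle point it finds 0.12 e on C1 at the transition state and -0.06 e on C7.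

The next question is how high the saddle point lies, and this needs a convention as well: unless something else is named, an energy here is an electronic energy at M06-2X/def2-TZVP on geometries from B3LYP-D3(BJ)/def2-SVP in the gas phase, and a barrier is counted from the minimum at the reactant end of the path. The calculation gives a 50.7 kcal/mol barrier in electronic energy above the minimum at the reactant end of the path at M06-2X/def2-TZVP//B3LYP-D3(BJ)/def2-SVP in the gas phase. How the value depends on the functional can be read from three single points: on this one geometry the barrier in electronic energy above the minimum at the reactant end of the path in the gas phase comes to 48.2 kcal/mol at B3LYP-D3(BJ)/def2-SVP, 49.3 kcal/mol at ωB97M-V/def2-TZVP and 50.7 kcal/mol at M06-2X/def2-TZVP. For the ring closure as a whole the calculation gives a reaction energy of 18.6 kcal/mol in electronic energy between the minima at the two ends of the path at M06-2X/def2-TZVP//B3LYP-D3(BJ)/def2-SVP in the gas phase.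

The guesses can now be set against these values, one at a time. On the height of the climb, the blind forecast of 43.0 kcal/mol for the barrier in electronic energy above the minimum at the reactant end of the path at M06-2X/def2-TZVP//B3LYP-D3(BJ)/def2-SVP in the gas phase came out 7.7 kcal/mol too low. On the length of the new bond, the blind forecast of 2.12 Å for C1-C7 at the transition state came out 0.09 Å too short, which counts as a hit. On the place of the saddle point along the path, the blind forecast that the transition state would be late does not hold: the transition state is central.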